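The path begins at the reactant end, before any bond has started to change, with a single molecule: a pyridine ring that carries an azide group and a fluorine atom on neighbouring ring carbons. The reaction as drawn is `Fc1ccc[n:5][c:3]1[N:9]=[N+:1]=[N-:8]>>Fc1ccc[n:5]2[n:8][n:1][n:9][c:3]12`. The step drawn here, read from left to right, is an azide-tetrazole ring closure.

The six-membered ring of the reactant holds five carbons and one nitrogen, N5. C3 is the ring carbon that stands between N5 and the carbon bearing fluorine, and it carries the azide group through N9. The azide group is an open chain of three nitrogens, N9, N1 and N8, drawn with double bonds along it, a formal positive charge on the central N1 and a formal negative charge on the terminal N8. N5 bears neither a substituent nor a hydrogen. Its ring neighbours are C3 and a carbon bearing hydrogen. The three ring carbons that carry neither fluorine nor the azide group each bear one hydrogen.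

In the reactant, N8 and N5 are linked through the chain of N1, N9 and C3. One new bond is needed: N5-N8 forms. It joins the end of the azide chain to the ring nitrogen beside the carbon that carries the chain, so a ring closes through N5, N8, N1, N9 and C3. No bond breaks as drawn, and no atom enters or leaves, so reactant and product are isomers. C3-N9 is drawn as a single bond in the reactant and N1-N8 as a double bond. In the product, both stand in the new ring.

The product is bicyclic: a five-membered ring shares one edge with the six-membered ring. The shared edge joins C3 and N5. The formal charges of the azide group are absent from the product as drawn. N5 now has three ring bonds, while N8, N1 and N9 each have two ring neighbours and carry no substituent. The fluorine atom remains on its carbon beside C3.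

Counted from the minimum at the reactant end of the path, the energies are electronic, at B3LYP-D3(BJ)/def2-SVP in the gas phase; how far a bond has come is measured by the share made of its change in Wiberg bond order from end to end of the path. 21.1 kcal/mol up to the saddle point, +2.4 kcal/mol from end to end of the path. The saddle point in numbers: N5-N8 1.97 Å (bond order 0.46). At the saddle point the forming bond has come 38% of its way; its class, 382 steps computed alike, has a median of 36%, with eight of ten from 23% to 39%: this step lies at the upper edge of that span, within a point of its end. Halved at the median of their reaction energies, +0.9 kcal/mol, these steps show a median of 25% at the saddle points of the half with the lower reaction energies and of 38% in the other half: in this class the bonds have come less far at the saddle points of the steps with the lower reaction energies; this step is of the half with the higher reaction energies. Its class beside two others computed alike, in the order of their median reaction energies; each gives that median and the median of how far the bonds have come at the saddle points: a 1,3-dipolar cycloaddition of an azomethine imine to an alkyne, 57 steps: -58.7 kcal/mol, 24%; a 1,3-dipolar cycloaddition of a diazo compound to an alkene, 657 steps: -23.3 kcal/mol, 34%; this step's class, 382 steps: +0.9 kcal/mol, 36%. In this step's class the bonds have come within 13 points of the class's median in eight of ten or more of the steps: so much to allow for on a next step of the class; less far the lower that next step's reaction energy. This step's reaction energy is better taken from ωB97M-V/def2-TZVP, which on the same geometries gives -3.5 kcal/mol. In electronic energy the step is therefore downhill, not uphill. At ωB97M-V/def2-TZVP the median reaction energy for this step's class would be about -5 kcal/mol in place of +0.9 kcal/mol, so over half of the steps counted for it are downhill, not uphill. At ωB97M-V/def2-TZVP the median reaction energy for the 1,3-dipolar cycloaddition of a diazo compound to an alkene would be about -31 kcal/mol in place of -23.3 kcal/mol.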